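Look at what sits on the reacting atoms in `Brc1ccc(C[C:4]#[CH:7])cc1.C[B:8](Cl)[Cl:6]>>C[B:8](Cl)/[C:4](Cc1ccc(Br)cc1)=[CH:7]\[Cl:6]`. The step drawn here, read from left to right, is a haloboration of an alkyne, boron and the halogen adding to one side over four centres. What kind of alkyne is this? It is a terminal one: C7 carries a hydrogen, and C4 carries a methylene group. That methylene group is joined to a benzene ring with a bromine at the para position. And the boron partner? B8 carries three groups, a methyl group and two chlorines, and one of those chlorines is Cl6. Which bonds change? Two bonds form, C4-B8 and C7-Cl6, and one breaks, B8-Cl6. C4-C7, a triple bond in the alkyne, is a double bond in the product. What is new in the product? C4 now bears boron beside its methylene group, C7 bears Cl6 beside its hydrogen, and B8 bears C4 in place of Cl6. As drawn, B8 and Cl6 stand on the same side of the new double bond. The geometries come from B3LYP-D3(BJ)/def2-SVP; the barriers, electronic energies in the gas phase, count from the separated molecules. Between B3LYP-D3(BJ)/def2-SVP and B3LYP-D3(BJ)/def2-TZVP this step's barrier moves by +4.2 kcal/mol: from 14.1 kcal/mol to 18.3 kcal/mol. The median move among 87 steps of its class computed alike is +4.1 kcal/mol; the middle eight tenths reach from +2.8 kcal/mol to +5.2 kcal/mol: this step lies inside that span. For a next step of this class computed alike, add the class's median to its barrier at B3LYP-D3(BJ)/def2-SVP and allow 1.3 kcal/mol either way for the barrier at B3LYP-D3(BJ)/def2-TZVP: the sum lay that near in eight of ten or more of the steps counted. Before anything is added, this step's two barriers stand 4.2 kcal/mol apart; adding the median gives 18.2 kcal/mol and leaves 0.1 kcal/mol: within the allowance. This step belongs to the 87 steps counted.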